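Student: What changes, atom by atom, when trimethylsilyl azide meets this butene, and what margin should I keep on a further step of the same kind?

Tutor: Start from the drawing, `C[Si](C)(C)[N:7]=[N+:5]=[N-:1].C/[CH:8]=[CH:9]/C>>C[Si](C)(C)[N:7]1[N:5]=[N:1][C@H:9](C)[C@H:8]1C`, and from the groups at its reacting atoms.

As drawn, from left to right, this step is a 1,3-dipolar cycloaddition of an azide to an alkene.

N7 of the azide carries the trimethylsilyl group, attached through silicon, and is joined to N5, which bears the formal positive charge. The terminal N1 bears the formal negative charge and has no substituent. In the alkene, C8 and C9 each carry one methyl group and one hydrogen, and the two methyl groups stand trans across the C8-C9 double bond. The product side holds a single neutral molecule, a ring of five atoms: N7, N5, N1, C9 and C8. Two bonds are new: N7-C8 forms and N1-C9 forms. The C8-C9 double bond drops to a single bond, and N7-N5 drops to a single bond. The one double bond of the ring lies between N5 and N1, and the formal charges of the azide are gone. C8 now bears N7, a methyl group and a hydrogen beside C9, while C9 bears N1, a methyl group and a hydrogen beside C8, and each of the two is drawn as a stereocentre.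

Both levels are run on one set of geometries, from B3LYP-D3(BJ)/def2-SVP; each reaction energy is taken between the separate, relaxed molecules of the two sides; the energies are electronic, in the gas phase. At M06-2X/def2-TZVP this step's reaction energy is -21.9 kcal/mol; at ωB97M-V/def2-TZVP it is -25.4 kcal/mol, a shift of -3.5 kcal/mol. Within the class, over 636 counted steps, the same change of level shifts the reaction energy by -3.4 kcal/mol in the median, by -4.0 kcal/mol to -2.8 kcal/mol in eight of ten; this step is among those counted and lies inside that span. As to a further step of the class, the reaction energy at ωB97M-V/def2-TZVP is estimated as the one at M06-2X/def2-TZVP less 3.4 kcal/mol, with a margin of 0.6 kcal/mol (how far that span reaches from its median); such a margin covers the move from one level to the other and says nothing of the error left at the second. This step by the rule: -21.9 kcal/mol less 3.4 kcal/mol comes to -25.3 kcal/mol; the value computed at ωB97M-V/def2-TZVP is -25.4 kcal/mol; the two values lie 0.1 kcal/mol apart, inside the margin.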